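How high is the barrier when this small molecule loses a hydrogen molecule, and what margin should I keep for a further step of its kind?

Begin with what sits at the reacting atoms as drawn, in `[H]/N=[CH:3]/[NH:6]O>>[H][H].N=[C:3]=[N:6]O`: C3 carries H3 and a doubly bonded nitrogen with its own hydrogen, and N6 carries H6 and a hydroxyl group. What changes in this step is this: a hydrogen-hydrogen bond forms, a carbon-hydrogen bond breaks, a hydrogen-nitrogen bond breaks and a carbon-nitrogen single bond becomes a double bond; the class of this step holds steps that start from one molecule, taken from two public data sets and computed anew, that share one pattern of such changes with it. In the steps of one class the same bonds change and the same ones share an atom; the members have at most 8 non-hydrogen atoms.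

Now take the step itself. The reactant is an open chain of four non-hydrogen atoms, in the sequence nitrogen, carbon, nitrogen, oxygen, and a single bond joins C3 to N6. H3 and H6 stand on these neighbouring atoms, one on carbon and one on nitrogen. Both hydrogens that are lost come from this one molecule, and no second partner is drawn on the left of the arrow. C3-H3 breaks, N6-H6 breaks, H6-H3 forms, and N6-C3 rises to a double bond. At the saddle point the reacting atoms C3, N6, H6 and H3 form a ring of four atoms. The products are `[H][H]` and `N=[C:3]=[N:6]O`, where C3 bears no hydrogen and holds a double bond to each nitrogen, while N6 bears the hydroxyl group as its one substituent.

B3LYP-D3(BJ)/def2-SVP, gas phase, for energies, geometries and harmonic frequencies alike; in this class one molecule passes through the saddle point, and both barriers count from the minimum at the reactant end of the path. To the electronic barrier is added the change in zero-point energy, the energy that a molecule's vibrations keep even at absolute zero. The electronic barrier of this step, 86.9 kcal/mol, becomes 79.5 kcal/mol with zero-point energy: the correction amounts to -7.4 kcal/mol. Over 50 counted steps of the class: a median correction of -6.8 kcal/mol, -8.1 kcal/mol to -6.3 kcal/mol for four in five; this step's correction lies inside that range. With 6.8 kcal/mol taken off, the electronic barrier met the barrier with zero-point energy within 1.3 kcal/mol in at least four of five counted steps; the same serves for a further step of the class. Tried on this step: 86.9 kcal/mol with 6.8 kcal/mol taken off comes to 80.1 kcal/mol; the calculation gives 79.5 kcal/mol: 0.6 kcal/mol off, inside the margin.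

How often such an estimate holds was counted on some computed cases of the class; for further cases it may hold less often.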